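What does this step cost? I write it down and read it: `CC1([C@]2(SC(NCc3[c:10]([O:4][C:6](C)(C)[CH:2]=[CH2:8])[cH:11][cH:9][cH:1]c3)=N1)CC[C@@H](C)CC2)C>>CC1(N=C(S[C@]21CC[C@H](C)CC2)NCC1[C:10](=[O:4])[C@@H:11]([CH2:8][CH:2]=[C:6](C)C)[CH:9]=[CH:1]C=1)C`. The change drawn is a Claisen rearrangement of an allyl aryl ether.

I begin with what the drawing demands. C8-C11 forms. C6-O4 breaks. Then the rest of the drawing. O4-C10 becomes a double bond. C2-C6 becomes a double bond, and so does C9-C1. C8-C2 becomes single. C10-C11 and C11-C9 each drop to a single bond.

Now the neighbours. C6 carries two methyl groups and is bonded to C2. C8 is a terminal methylene carbon. C11 is a ring carbon with one hydrogen, bonded to C10, and C10 carries O4. On the other side of C10, the ring carbon holds a methylene group bonded to nitrogen. In the product, C11 keeps its hydrogen and carries C8 as well.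

I have two questions. How long are the two drawn bonds at the saddle point? How far has each changing bond moved there?

Lengths come first. In the reactant I find a C6-O4 length of 1.45 Å at the reactant end. In the product I find a C8-C11 separation of 1.56 Å at the product end. The saddle point shows C8-C11 at 2.17 Å and C6-O4 at 2.14 Å in the transition state.

I turn to the second measure, and Wiberg bond orders were computed with GFN2-xTB. The two drawn bonds stand at a C8-C11 bond order of 0.34 in the transition structure and a C6-O4 bond order of 0.25. Next to the oxygen I read an O4-C10 bond order of 1.46 and a C10-C11 bond order of 1.19. Around the ring I read a C11-C9 bond order of 1.27 and a C9-C1 bond order of 1.58. In the chain I read a C2-C6 bond order of 1.41 and a C8-C2 bond order of 1.48.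

Now the cost.

A neural network potential named OrbMol v2 supplied energies and structures.

I note the setting: gas-phase electronic energy, with barriers counted from the starting minimum, if nothing else is said.

How high is the step? The calculation puts it at a barrier of 35.8 kcal/mol. And where does the step land? I write down a 9.5 kcal/mol reaction energy between the path's two minima. The path was followed from one initial conformer. The potential approximates ωB97M-V with def2-TZVPD. To agree with DFT on similar steps, the energy of the saddle point was lowered by three tenths of a kcal/mol.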